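`CN1[CH2:4][C:9](c2cc(F)cc(F)c2)=[C:1](C)[CH2:8]1>>Cn1[cH:4][c:9](-c2cc(F)cc(F)c2)[c:1](C)[cH:8]1.[H][H]`

`CC(C)[C:9]1=[C:1](C)[CH2:8]N(C)[CH2:4]1>>CC(C)[c:9]1[c:1](C)[cH:8]n(C)[cH:4]1.[H][H]`

One class holds both reactions shown: taken from left to right as drawn, either one is a loss of dihydrogen from a five-membered ring (a 1,4-elimination across the ring).

Both the 3,5-difluorophenyl member and the isopropyl member have one molecule on the left-hand side and two on the right-hand side. The molecule on the left-hand side is a five-membered ring of four carbons and one nitrogen, and the nitrogen bears a methyl group. C4 and C8 are the two ring carbons bonded to that nitrogen, and each carries two hydrogens, among them H4 on C4 and H8 on C8. A double bond joins C9 and C1, and C1 bears a methyl group. The right-hand side holds dihydrogen, made up of H4 and H8, and a five-membered ring in which C4 and C8 each carry one hydrogen. H4-H8 is the one new bond. H4-C4 and C8-H8 break. Within the ring, C4-C9 gains double-bond character, as does C1-C8, and C9-C1 drops to a single bond.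

One group separates the two reactions, and it stands on C9. In the 3,5-difluorophenyl member it is a 3,5-difluorophenyl ring, in the isopropyl member an isopropyl group. On each side of each reaction the group sits directly on C9, the atom shared by C4-C9 and C9-C1. It is next to C4, which carries H4 on the left-hand side, and two ring bonds from C8, through C1.

Lower means further towards the negative; at 1.0 kcal/mol or less apart, two reaction energies are too close to call; right-hand side less left-hand side, taken between the separate, relaxed molecules of the two sides: that is either member's reaction energy; structures are not part of the comparison: reactants and products are those of B3LYP-D3(BJ)/def2-SVP, and so are the harmonic frequencies; only the kind of energy changes; level and medium stay B3LYP-D3(BJ)/def2-SVP and the gas phase; a molecule's zero-point-corrected energy takes in, beside the electronic energy, the energy that its harmonic vibrations keep at absolute zero.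

In electronic energy the 3,5-difluorophenyl member shows a reaction energy of 5.6 kcal/mol, the isopropyl member one of 6.8 kcal/mol, so that the 3,5-difluorophenyl member lies 1.2 kcal/mol lower.

Taken in the zero-point-corrected energy, the reaction energy is -2.0 kcal/mol in the 3,5-difluorophenyl member's case and -0.9 kcal/mol in the isopropyl member's; the 3,5-difluorophenyl member's reaction energy is the lower of the two, by 1.1 kcal/mol.

Run the isopropyl member's reaction forwards and the 3,5-difluorophenyl member's backwards, on paper: the energy of that exchange is the isopropyl member's reaction energy less the 3,5-difluorophenyl member's.

As the kind of energy changes, the 3,5-difluorophenyl member's reaction energy shifts by -7.6 kcal/mol, the isopropyl member's by -7.7 kcal/mol; the difference between the two changes by 0.1 kcal/mol, from +1.2 kcal/mol to +1.1 kcal/mol.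

For 213 pairs from 178 reactions of the class, the median shift of a reaction energy is 7.7 kcal/mol in size, the median change of a difference 0.1 kcal/mol; eight in ten differences change by 0.1 kcal/mol or less; for the 88 pairs that can be ranked in electronic energy, the ranking in the zero-point-corrected energy is the same in 80, reversed in none and too close to call in 8; this pair was itself counted.

Given a further pair from this class, carry the difference in electronic energy over unchanged; eight times out of ten the difference in the zero-point-corrected energy lies within 0.1 kcal/mol of that; the lower member stays the lower in 80 of 88 pairs that can be ranked; one reaction energy alone shifts by 7.7 kcal/mol in the median, at least double the 0.1 kcal/mol of a difference; agreement between the two settings is counted; the accuracy of the harmonic treatment is a separate matter.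

This pair's own difference changes by 0.1 kcal/mol between the two settings, within the rule's 0.1 kcal/mol; the 3,5-difluorophenyl member stays the lower member, in electronic energy and in the zero-point-corrected energy.

How often such an estimate holds was counted on some computed cases of the class; for further cases it may hold less often.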